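As drawn, the nitrone `[CH2:9]=[N+:3]([O-:7])CC` carries an ethyl group on N3, an unsubstituted methylene end at C9 and a formally negative oxygen, O7, beside the formally positive nitrogen. The alkyne `[CH:6]#[C:2]OC` bears a methoxy group on C2, and C6 holds only a hydrogen. In the product `CC[N:3]1[CH2:9][C:2](OC)=[CH:6][O:7]1` a new bond C9-C2 forms and a new bond O7-C6 forms. C9-N3 drops to a single bond, and the triple bond of the alkyne is drawn as a double bond in the new ring.

The forecaster reasoned that the methoxy group would polarise the alkyne and make C6 its nucleophilic end. It reasoned that C9 should be the electrophilic end of the dipole, so that an orientation joining C9 to C2 would leave the best pairing of the two partners unused. The forecaster concluded that the barrier should lie toward the upper end of what nitrones and simple alkynes usually face. For the reaction energy, the forecaster argued that trading pi bonds for two sigma bonds should release much energy, and that the loss of charge separation and the new carbon-oxygen bond would add to it.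

A convention is needed at this point: unless something else is named, an energy here is an electronic energy at ωB97M-V/def2-TZVP on geometries from B3LYP-D3(BJ)/def2-SVP in the gas phase, and a barrier is counted from the separated molecules. For this saddle point the calculation gives a barrier in electronic energy above the separated molecules at ωB97M-V/def2-TZVP//B3LYP-D3(BJ)/def2-SVP in the gas phase that comes to 14.1 kcal/mol. On the height of the step, the blind forecast of 17.0 kcal/mol for the barrier in electronic energy above the separated molecules at ωB97M-V/def2-TZVP//B3LYP-D3(BJ)/def2-SVP in the gas phase lies 2.9 kcal/mol over the calculated value. The blind forecast of -40.0 kcal/mol for the reaction energy in electronic energy between the separate, relaxed molecules of the two sides at ωB97M-V/def2-TZVP//B3LYP-D3(BJ)/def2-SVP in the gas phase lies 14.6 kcal/mol over the calculated value.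

The two partners also form a complex, which is a second possible zero of the count. From there the same saddle point has a barrier in electronic energy above the complex of the two partners at ωB97M-V/def2-TZVP//B3LYP-D3(BJ)/def2-SVP in the gas phase that comes to 19.3 kcal/mol.

The geometries can be kept and the level changed: the barrier in electronic energy above the separated molecules in the gas phase, always with the saddle point and the minima on both sides as optimised at B3LYP-D3(BJ)/def2-SVP, comes to 8.9 kcal/mol at B3LYP-D3(BJ)/def2-SVP, 7.7 kcal/mol at PBE0-D3(BJ)/def2-SVP, 14.3 kcal/mol at ωB97X-D/6-311+G(d,p), 15.8 kcal/mol at ωB97X-D/def2-TZVP and 14.1 kcal/mol at ωB97M-V/def2-TZVP. Against the level of the geometries, set against B3LYP-D3(BJ)/def2-SVP, ωB97X-D/def2-TZVP//B3LYP-D3(BJ)/def2-SVP raises the barrier, counted from the separated molecules, by 6.9 kcal/mol, both in electronic energy in the gas phase.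

What remains is the surroundings of the molecules, treated in two ways. In the one, going from the gas phase to a conductor-like polarizable continuum model of acetonitrile at B3LYP-D3(BJ)/def2-SVP, in electronic energy, raises the barrier, counted from the separated molecules, by 3.7 kcal/mol. In the other, going from the gas phase to the SMD (solvation model based on density) continuum model of acetonitrile at B3LYP-D3(BJ)/def2-SVP, in electronic energy, raises the barrier, counted from the separated molecules, by 2.3 kcal/mol.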